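`C[CH2:7][CH2:4][N:3](N)[CH:8](N)N`

Which bonds change in this step, and how far does its barrier depend on the calculation used?

Start with what sits around the reacting atoms. C8 carries two amino groups and one hydrogen, H8, and its fourth bond goes to N3. N3 bears C8, an amino group of its own and a propyl chain, attached through C4. Along that chain C4 is a methylene carbon, C7 is the neighbouring methylene carbon, and a methyl group on C7 ends the chain. The reaction as drawn is `C[CH2:7][CH2:4][N:3](N)[CH:8](N)N>>N[N+:3]([C-:8](N)N)=[CH2:4].C[CH3:7]`. A class means here the same pattern of bonds that form, break or change their order, between the same elements; its members are steps of two public data sets, computed anew.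

One molecule goes in and two come out. C8-H8 breaks, so C8 is left with no hydrogen. C4-C7 breaks, and this cuts the propyl chain between its two methylene carbons. C7-H8 forms, so the hydrogen taken from C8 ends up on C7. As drawn, C8 and C7 are linked through N3 and C4, which places these two carbons three bonds apart in the reactant. The three amino groups and the methyl group take no part in any drawn change of bonds.

C7, with its methyl group and the former H8, leaves as ethane, `CC`. The other product is `[CH2:4]=[N+:3](N)[C-:8](N)N`. What is new in it is a double bond from N3 to C4, which is now a methylene end, with a positive formal charge on N3 and a negative formal charge on C8. The two formal charges cancel, so this molecule is neutral overall.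

Electronic energies in the gas phase, barriers from the minimum at the reactant end of the path; both levels on geometries from B3LYP-D3(BJ)/def2-SVP.

The barrier of this step: 86.5 kcal/mol at M06-2X/def2-TZVP; 86.8 kcal/mol at ωB97M-V/def2-TZVP; the move, +0.3 kcal/mol.

The 48 steps of its class computed alike show +0.3 kcal/mol in the median for that change, eight of ten between -0.4 kcal/mol and +1.1 kcal/mol: this step lies inside that span.

A small median move, +0.3 kcal/mol: what counts on a next step of this class computed alike is the allowance, 0.8 kcal/mol around the barrier at M06-2X/def2-TZVP with the median added: it held in eight of ten or more of these steps.

On this step itself 86.5 kcal/mol with the median added gives 86.8 kcal/mol, 0.0 kcal/mol from the 86.8 kcal/mol at ωB97M-V/def2-TZVP: within that allowance; with nothing added the two barriers lie 0.3 kcal/mol apart; this step is itself among the 48 steps counted.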